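Let us put the two reactants side by side on the board. The hydroxy member is `C=C(C)[N:8](O)[O:7][CH3:5]`, and the amino member is `C=C(C)[N:8](N)[O:7][CH3:5]`. In both, N8 carries an isopropenyl group, the methoxy oxygen O7, and one further group; that further group is what we change. The varied group sits directly on N8, an atom that takes on a new bond, and one atom away from O7. Written out for the hydroxy member, the step is `C=C(C)[N:8](O)[O:7][CH3:5]>>C=C(C)[N+:8](O)([O-:7])[CH3:5]`. C5-N8 forms and C5-O7 breaks, and the three reacting atoms make a three-membered ring at the saddle point. In the product as drawn, N8 has four substituents and a formal positive charge, and O7 a formal negative one.

What would one say from the drawings alone? The forecaster reasoned that N8 builds up positive charge at the saddle point, and that a group pushing electron density onto N8 would bring the barrier down. The forecaster judged the amino group to be the stronger lone-pair donor and the less electronegative of the two. The amino member was therefore expected to have the lower barrier.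

We now need energies, and we fix our convention once: barriers are counted from the reactant as the data set optimised it on its own; unless something else is named they are given in electronic energy, in the gas phase, at B3LYP-D3/TZVP. The energies are the RGD1 data set's own, at B3LYP-D3/TZVP; the set assigned each saddle point to its reaction with a trained classifier and reports no path followed from any of them at a DFT level; bond orders and charges are ours, at B3LYP-D3(BJ)/def2-SVP on the data set's geometries. For the pair, the calculation finds that the barrier in electronic energy at B3LYP-D3/TZVP in the gas phase (above the reactant as the data set optimised it on its own) of the hydroxy member and that of the amino member lie 0.9 kcal/mol apart, which counts as about the same. On the two barriers: the blind forecast that the amino member would have the lower barrier does not hold: the barrier in electronic energy at B3LYP-D3/TZVP in the gas phase (above the reactant as the data set optimised it on its own) for the amino member, 68.3 kcal/mol, and that for the hydroxy member, 67.4 kcal/mol, are about the same.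

Next we look at each saddle point itself. A word on our yardstick: bond orders are Wiberg bond orders in the IAO basis, at B3LYP-D3(BJ)/def2-SVP on the data set's geometries. The changed group sits on N8. The bond to ask about is C5-N8, and then C5-O7. For both bonds and for how evenly they change, the calculation finds that the two members are about the same in the mean share of their change in bond order that the two forming and breaking bonds have made, the share of its change in bond order that C5-N8 has made, the share of its change in bond order that C5-O7 has made and the synchronicity, all at the transition state. On where the saddle point stands between the two sides, the transition state is central in both members.

That leaves the product side, where the varied group sits on the nitrogen drawn with the positive charge. For the hydroxy member the calculation gives a reaction energy for the hydroxy member of 5.5 kcal/mol in electronic energy at B3LYP-D3/TZVP in the gas phase (between the molecules of the two sides, each as the data set optimised it on its own). For the amino member it gives a reaction energy for the amino member of 12.8 kcal/mol in electronic energy at B3LYP-D3/TZVP in the gas phase (between the molecules of the two sides, each as the data set optimised it on its own). Set side by side, the reaction energy in electronic energy at B3LYP-D3/TZVP in the gas phase (between the molecules of the two sides, each as the data set optimised it on its own) for the amino member, 12.8 kcal/mol, is higher than that for the hydroxy member, 5.5 kcal/mol.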